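In `C/[N:8]=[CH:7]\OC=O` the carbon C7 carries three things: a double bond to N8, the hydrogen H7, and an oxygen that leads on to a formyl group. N8 in turn bears a methyl group and has no hydrogen of its own. In `C[NH:8][C-:7]=[O+]C=O` the same hydrogen stands on N8, and C7 is drawn with a negative formal charge beside a positively charged oxygen.

Which bonds have to change to get from one drawing to the other? C7-H7 breaks and N8-H7 forms. The hydrogen moves between two atoms that are bonded to each other, and N8-C7 drops to a single bond in the drawing, while the bond from C7 to its oxygen rises to a double bond. The methyl group and the formyl group keep all their bonds.

What does the saddle point look like? The reacting atoms C7, H7 and N8 form a ring of three atoms there. The saddle point and the minima on both sides of it were optimised at B3LYP-D3(BJ)/def2-SVP, and each other level is a single point on those structures.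

How high is the barrier for this hydrogen shift, and what does the product cost? For what follows, energies are given in electronic energy at B3LYP-D3(BJ)/def2-SVP in the gas phase, unless something else is named, and a barrier is counted from the minimum at the reactant end of the path. At the level of the geometries the calculation finds a barrier of 76.0 kcal/mol in electronic energy above the minimum at the reactant end of the path at B3LYP-D3(BJ)/def2-SVP in the gas phase. The product end of the path comes with a 28.5 kcal/mol reaction energy in electronic energy between the minima at the two ends of the path at B3LYP-D3(BJ)/def2-SVP in the gas phase.

What is the part of the dispersion term in this number? With that term left out, the same structures give a barrier of 75.8 kcal/mol in electronic energy above the minimum at the reactant end of the path at B3LYP/def2-SVP//B3LYP-D3(BJ)/def2-SVP in the gas phase. Beside it stands a 28.4 kcal/mol reaction energy in electronic energy between the minima at the two ends of the path at B3LYP/def2-SVP//B3LYP-D3(BJ)/def2-SVP in the gas phase. As for the shift, at B3LYP-D3(BJ)/def2-SVP, in electronic energy, the D3(BJ) dispersion term moves the barrier, counted from the minimum at the reactant end of the path, by 0.2 kcal/mol, which counts as about the same.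

What does the third level say of the same hydrogen shift? Here the single points yield a barrier of 75.4 kcal/mol in electronic energy above the minimum at the reactant end of the path at M06-2X/def2-TZVP//B3LYP-D3(BJ)/def2-SVP in the gas phase. For the two ends of the path they yield a 27.1 kcal/mol reaction energy in electronic energy between the minima at the two ends of the path at M06-2X/def2-TZVP//B3LYP-D3(BJ)/def2-SVP in the gas phase. Set against the level of the geometries, in electronic energy in the gas phase, the change from B3LYP-D3(BJ)/def2-SVP to M06-2X/def2-TZVP//B3LYP-D3(BJ)/def2-SVP moves the barrier, counted from the minimum at the reactant end of the path, by 0.7 kcal/mol, which counts as about the same.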